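`C[C@@H]1S[C@H]2N(C([C@H]2n2cc(nn2)-c2cc3ccc(cc3cc2)OC)=O)[CH:8]1.[CH2:6]=[CH:4]C(OC)=O`

How far apart are C8 and C6 at the transition state? I write the step down: `C[C@@H]1S[C@H]2N(C([C@H]2n2cc(nn2)-c2cc3ccc(cc3cc2)OC)=O)[CH:8]1.[CH2:6]=[CH:4]C(OC)=O>>C([CH:4][CH2:6][C@@H:8]1N2C([C@@H](n3cc(-c4ccc5cc(OC)ccc5c4)nn3)[C@H]2S[C@H]1C)=O)(OC)=O`. In kind, the step is an addition of a carbon radical to an alkene bearing an acceptor group.

Now I read the left side. The substrate carries a five-membered ring with a sulfur atom in it, fused to a four-membered ring with a carbonyl group. C8 bears one hydrogen and the unpaired electron. It is bonded to the ring nitrogen and to the ring carbon with the methyl group. Next, the methyl acrylate. C6 is its methylene end. C4 bears one hydrogen and the ester group.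

I fix the bond changes now. C8-C6 forms. C6-C4 becomes single. In the product, C4 carries the unpaired electron, next to the ester group. That leaves me three more questions. How stretched is the alkene bond at the transition state? How high does the barrier lie? Where does the step end?

I take the transition state now. I find a C8-C6 distance of 2.29 Å at the saddle point, beside C6-C4 at 1.35 Å in the transition state. I set a C6-C4 distance of 1.32 Å at the reactant end of the path next to that. The product shows a C8-C6 length of 1.54 Å in the path's last minimum and a C6-C4 distance of 1.48 Å at the product end of the path.

Now the energy. Structures and energies were produced by OrbMol v2, which is a neural network potential. For everything below, gas-phase electronic energy is meant, measured from the partners' complex. The climb to the transition state comes out as a barrier of 7.1 kcal/mol. The step as a whole has a -24.8 kcal/mol reaction energy, from one end of the path to the other. Just one starting arrangement and conformer of the partners was followed. The potential was fitted to ωB97M-V with def2-TZVPD.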